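Across `C=C(C)/[CH:7]=[N:9]/[C:8](=C)[O:2]O>>C=C(C)[CH:7]([N:9]=[C:8]=C)[O:2]O`, C7-O2 forms. In the same step C8-O2 breaks. What is called its class here: steps of two public data sets, computed anew, whose bonds form, break and change in order between the same elements and in the same pattern as this one's.

The reactant is an open chain with a single nitrogen, N9, standing between two carbons. C7 is joined to N9 by a double bond and carries one hydrogen and an isopropenyl group, whose central carbon bears a methyl group and a terminal methylene joined by a double bond. C8 is joined to N9 by a single bond, carries its own terminal methylene by a double bond, and holds a hydroperoxy group through O2. O2 is the inner oxygen of that group: it is bonded to C8 on one side and to the outer oxygen on the other, and the outer oxygen bears a hydrogen. The molecule carries no formal charge, and neither does the product.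

Four atoms react: C7, N9, C8 and O2. The hydroperoxy group exchanges one carbon for another, with O2 as its point of attachment in both structures and its oxygen-oxygen bond intact. C7-N9 drops to a single bond, and C8-N9 rises to a double bond. Every hydrogen stays on the atom that holds it in the reactant, and the isopropenyl group takes part in none of these changes. At the saddle point the reacting atoms form a ring of four atoms. The product is a ketenimine: C8 now bears two double bonds, one to N9 and one to its methylene, and C7 is a saturated carbon bearing the hydroperoxy group through the new C7-O2 bond.

Counted from the minimum at the reactant end of the path: electronic energies, gas phase, geometries from B3LYP-D3(BJ)/def2-SVP throughout. The barrier of this step: 56.9 kcal/mol at B3LYP/def2-SVP; 56.6 kcal/mol at B3LYP-D3(BJ)/def2-SVP; the move, -0.3 kcal/mol. In its class, 72 steps computed alike, the same change comes to -0.7 kcal/mol in the median and to between -1.3 kcal/mol and -0.2 kcal/mol in eight of ten: this step lies inside that span. What to allow for on a next step of this class computed alike: 0.6 kcal/mol around the barrier at B3LYP/def2-SVP with the class's median added, as in eight of ten or more of these steps. On this step itself 56.9 kcal/mol with the median added gives 56.2 kcal/mol, 0.4 kcal/mol from the 56.6 kcal/mol at B3LYP-D3(BJ)/def2-SVP: within that allowance; with nothing added the two barriers lie 0.3 kcal/mol apart; this step is itself among the 72 steps counted.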